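Trust the drawing only for what it draws: `C[N:5]=[C:8]=Nc1c(F)c(F)c(F)c(F)c1F.[O:4]=[CH:3][OH:7]>>C[NH:5]/[C:8](=N/c1c(F)c(F)c(F)c(F)c1F)[O:4][CH:3]=[O:7]`. N5 carries a methyl group, and C8 stands between N5 and a second nitrogen, which bears a ring with five fluorine atoms. In the other molecule, C3 bears one hydrogen and two oxygens: O4 is doubly bonded to it, and O7 carries H7.

As drawn, from left to right, this step is an addition of a carboxylic acid to a carbodiimide over a ring of six, giving the O-acylisourea. Partner A is `C[N:5]=[C:8]=Nc1c(F)c(F)c(F)c(F)c1F`, which bears N5 and C8, and partner B is `[O:4]=[CH:3][OH:7]`, which bears H7, C3, O4 and O7.

The drawing fixes the bookkeeping. Two bonds form, N5-H7 and C8-O4, and O7-H7 breaks. In the drawn product, N5-C8 drops to a single bond, O4-C3 drops to a single bond, and C3-O7 rises to a double bond. What remains open is everything a drawing cannot show. Does the path stop at an intermediate? How long are the three bonds at the saddle point? What does the passage cost?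

Take the first question. The path runs in one stage. Now the geometry, beginning with a reference point: the starting structure has O7-H7 measuring 0.99 Å at the reactant end of the path. The optimised saddle point has N5-H7 at 1.24 Å and C8-O4 at 2.01 Å and O7-H7 at 1.24 Å at the transition state. The far end of the path has N5-H7 measuring 1.02 Å at the product end of the path and C8-O4 measuring 1.40 Å.

Lengths of bonds to hydrogen and to carbon are unlike quantities, and a common scale is needed: the bond orders are of Wiberg's kind, in the IAO basis and the charges are IAO charges, at B3LYP-D3(BJ)/def2-SVP. How far has each bond come? N5-H7 stands at 50% of its change in bond order at the transition state, and O7-H7 stands at 50% of its change in bond order. Are those two bonds coupled along the whole path? Along the path O7-H7 and N5-H7 change together. And the new carbon-oxygen bond? C8-O4 stands at 30% of its change in bond order at the transition state. The three forming and breaking bonds have made 43% of their change in bond order on average. Where, then, does the saddle point lie between the two ends? This is a central transition state.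

Which partner gives electrons on the way there? Partner A has given up 0.11 e of charge at the transition state, and partner B has taken up 0.11 e of charge at the transition state.

Now the cost, and a convention has to be settled for it: unless the sentence names something else, read every energy as electronic energy at ωB97M-V/def2-TZVP on geometries from B3LYP-D3(BJ)/def2-SVP in the gas phase and every barrier as measured from the complex of the two partners. How high is the pass? The calculation gives a barrier of 18.3 kcal/mol in electronic energy above the complex of the two partners at ωB97M-V/def2-TZVP//B3LYP-D3(BJ)/def2-SVP in the gas phase.

What does it take to bend each partner into shape? The electronic distortion energy of partner B at B3LYP-D3(BJ)/def2-SVP in the gas phase, 27.0 kcal/mol, is larger than that of partner A, 17.1 kcal/mol. Once bent, the two partners meet with an electronic interaction energy of -40.7 kcal/mol between the two distorted partners at the transition state at B3LYP-D3(BJ)/def2-SVP in the gas phase.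

One question is left: where does the step end? The path closes with a reaction energy of -12.0 kcal/mol in electronic energy between the minima at the two ends of the path at ωB97M-V/def2-TZVP//B3LYP-D3(BJ)/def2-SVP in the gas phase.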